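Groups at the reacting atoms, read straight off the drawing: `C[S@:5](=O)[O:9][CH2:8][C:4](c1cccc([N+](=O)[O-])c1)=[CH2:6]>>C[S:5](=O)([CH2:6][C:4](c1cccc([N+](=O)[O-])c1)=[CH2:8])=[O:9]`. The step drawn here, read from left to right, is a [2,3] rearrangement of an allyl sulfinate to an allyl sulfone.

On the left, in `[CH2:6]=[C:4]([CH2:8][O:9][S@:5](C)=O)c1cccc([N+](=O)[O-])c1`, S5 carries a methyl group, a doubly bonded oxygen and O9, and it is drawn with a defined configuration. O9 links S5 to the methylene carbon C8. C8 sits on C4, the middle carbon of a three-carbon chain, and C4 also bears a phenyl ring with a nitro group meta to the point of attachment. C4 is doubly bonded to C6, a terminal methylene end with no bond to sulfur on this side. Both sides of the arrow hold the same atoms: one molecule in, one molecule out, an isomerisation.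

One bond forms and one breaks: C6-S5 forms, C8-O9 breaks. Along the chain, C6-C4 drops to a single bond and C4-C8 rises to a double bond, while O9-S5 rises to a double bond. At the saddle point the reacting atoms S5, O9, C8, C4 and C6 form a ring of five atoms. New in `[CH2:8]=[C:4]([CH2:6][S:5](C)(=O)=[O:9])c1cccc([N+](=O)[O-])c1`: S5 bears C6 as its carbon neighbour beside the methyl group, has two doubly bonded oxygens and carries no configuration mark, and C8 is the terminal methylene end of the alkene.

Gas phase, electronic energies, barriers from the reactant at its lowest located minimum; the geometries come from B3LYP-D3(BJ)/def2-SVP. The barrier of this step: 38.3 kcal/mol at M06-2X/def2-TZVP; 36.9 kcal/mol at ωB97M-V/def2-TZVP; the move, -1.4 kcal/mol. The median move among 98 steps of its class computed alike is -1.5 kcal/mol; eight of ten of those steps lie between -1.9 kcal/mol and -1.1 kcal/mol: this step lies inside that span. A next step of this class computed alike: its barrier at M06-2X/def2-TZVP plus the class's median, give or take 0.4 kcal/mol, is what to expect at ωB97M-V/def2-TZVP: it held in eight of ten or more of these steps. This step's own barriers, 38.3 kcal/mol at M06-2X/def2-TZVP and 36.9 kcal/mol at ωB97M-V/def2-TZVP, differ by 1.4 kcal/mol; after the median is added the sum, 36.8 kcal/mol, stands 0.1 kcal/mol away, within the allowance. The 98 steps counted include this step.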